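`C[Se@@:7](=[O:9])[CH:3]1CC(C(F)F)(C(F)F)[CH2:6]1`

Selenium Se7 carries a methyl group and a doubly bonded oxygen, O9, and it sits on C3 of a four-membered carbon ring. C6, next to C3, carries H6. The ring carbon beyond C6 carries two difluoromethyl groups. The step as drawn is `C[Se@@:7](=[O:9])[CH:3]1CC(C(F)F)(C(F)F)[CH2:6]1>>C[Se:7][OH:9].FC(F)C1(C(F)F)C[CH:3]=[CH:6]1`.

As drawn, from left to right, this step is a selenoxide syn elimination.

Which bonds change? H6-O9 forms, while H6-C6 and C3-Se7 break. C6-C3 rises to a double bond and Se7-O9 drops to a single bond. The reacting atoms form a ring of five atoms at the transition state.

What should the structures cost? The forecaster reasoned that two ring carbons would have to flatten for a double bond inside the four-membered ring. It thought the difluoromethyl groups would make the hydrogen on C6 a little more acidic. That should lower the barrier slightly. The forecaster expected the net barrier to lie somewhat above that of an open-chain case.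

And the energy of the whole step? The forecaster reasoned that the bonds lost and gained should be mildly downhill on balance. It expected the added ring tension to eat most of that gain. A small release of energy would then remain.

How high is the climb? Here the level is ωB97M-V/def2-TZVP//B3LYP-D3(BJ)/def2-SVP in the gas phase, energies are told in electronic energy and a barrier is measured from the reactant at its lowest located minimum, save where something else is named. The calculation finds a barrier that comes to 29.7 kcal/mol in electronic energy above the reactant at its lowest located minimum at ωB97M-V/def2-TZVP//B3LYP-D3(BJ)/def2-SVP in the gas phase. The blind forecast of 24.0 kcal/mol for the barrier in electronic energy above the reactant at its lowest located minimum at ωB97M-V/def2-TZVP//B3LYP-D3(BJ)/def2-SVP in the gas phase was 5.7 kcal/mol too low.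

From where is that climb counted? The path has a starting point of its own, and from there the count comes to a barrier that comes to 27.1 kcal/mol in electronic energy above the minimum at the reactant end of the path at ωB97M-V/def2-TZVP//B3LYP-D3(BJ)/def2-SVP in the gas phase.

What do other levels make of the same saddle point? One set of structures, the saddle point and the minima on both sides as optimised at B3LYP-D3(BJ)/def2-SVP, gives a barrier in electronic energy above the reactant at its lowest located minimum in the gas phase of 21.7 kcal/mol at B3LYP-D3(BJ)/def2-SVP, 24.4 kcal/mol at B3LYP/6-31G(d), 25.7 kcal/mol at B3LYP-D3(BJ)/def2-TZVP, 26.6 kcal/mol at ωB97X-D/def2-SVP and 29.7 kcal/mol at ωB97M-V/def2-TZVP. The geometries come from one of these levels, and each of the others can be set against it. With B3LYP-D3(BJ)/def2-SVP as the reference, B3LYP/6-31G(d)//B3LYP-D3(BJ)/def2-SVP gives a barrier, counted from the reactant at its lowest located minimum, that is 2.7 kcal/mol higher, in electronic energy in the gas phase. Likewise, with B3LYP-D3(BJ)/def2-SVP as the reference, B3LYP-D3(BJ)/def2-TZVP//B3LYP-D3(BJ)/def2-SVP gives a barrier, counted from the reactant at its lowest located minimum, that is 4.0 kcal/mol higher, in electronic energy in the gas phase. In the same way, with B3LYP-D3(BJ)/def2-SVP as the reference, ωB97X-D/def2-SVP//B3LYP-D3(BJ)/def2-SVP gives a barrier, counted from the reactant at its lowest located minimum, that is 4.9 kcal/mol higher, in electronic energy in the gas phase.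

Where does the step lead? The path closes with a reaction energy that comes to 0.8 kcal/mol in electronic energy between the minima at the two ends of the path at ωB97M-V/def2-TZVP//B3LYP-D3(BJ)/def2-SVP in the gas phase. The geometry's own level reports a reaction energy that comes to -0.7 kcal/mol in electronic energy between the minima at the two ends of the path at B3LYP-D3(BJ)/def2-SVP in the gas phase. The two products, once apart, show a reaction energy that comes to 9.2 kcal/mol in electronic energy between the separate, relaxed molecules of the two sides at ωB97M-V/def2-TZVP//B3LYP-D3(BJ)/def2-SVP in the gas phase. The blind forecast of -3.0 kcal/mol for the reaction energy in electronic energy between the separate, relaxed molecules of the two sides at ωB97M-V/def2-TZVP//B3LYP-D3(BJ)/def2-SVP in the gas phase was 12.2 kcal/mol too low.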